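How far along its path does the saddle point of the step `CCC(=O)/[CH:7]=[CH:1]/[CH2:3][O:8][C:2]#[N:6]>>CCC(=O)[C@@H:7]([CH:1]=[CH2:3])[N:6]=[C:2]=[O:8]` lie, and does this step go with its class?

N6-C7 has to be made and O8-C3 has to be broken. The step drawn here, read from left to right, is a [3,3]-sigmatropic rearrangement of an allylic cyanate or thiocyanate to an isocyanate or isothiocyanate.

The reactant, `CCC(=O)/[CH:7]=[CH:1]/[CH2:3][O:8][C:2]#[N:6]`, holds a chain of six reacting atoms, in the order N6, C2, O8, C3, C1, C7. N6 is joined to C2 by a triple bond. C2 is joined to O8, O8 to C3 and C3 to C1 by single bonds. C1 is joined to C7 by a double bond, drawn trans. N6, C2 and O8 carry nothing beyond these chain bonds. C3 is a methylene carbon with two hydrogens, and C1 bears one hydrogen. C7 bears one hydrogen and a ketone carbonyl group, whose carbon is bonded directly to C7 and carries an ethyl group. This ketone group is the one substituent on the reacting atoms.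

The product, `[CH2:3]=[CH:1][C@@H:7]([N:6]=[C:2]=[O:8])C(=O)CC`, is an isocyanate. Here N6 is bonded to C7, N6 is doubly bonded to C2, and C2 is doubly bonded to O8. C1 and C3 make up a vinyl group with a methylene end. C7 now bears four different groups: one hydrogen, the ketone group, the vinyl group and the isocyanate nitrogen N6. It is drawn as a stereocentre.

Six bonds change in the same step: one forms, one breaks, and four others change their order. The new bond N6-C7 forms. O8-C3 breaks. C2-O8 rises to a double bond. C3-C1 rises to a double bond. N6-C2 drops to a double bond. C1-C7 drops to a single bond. The ketone carbonyl group and the ethyl group keep their bonds as drawn on both sides of the arrow.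

At the saddle point the reacting atoms N6, C2, O8, C3, C1 and C7 form a ring of six atoms, and the ketone carbonyl group is s-cis to the reacting C1-C7 double bond. The ketone group stands outside that ring, on C7.

A bond's progress is the share made of its change in Wiberg bond order from end to end of the path; the energies, electronic, in the gas phase, at B3LYP-D3(BJ)/def2-SVP, count from the minimum at the reactant end of the path. The barrier comes to 13.6 kcal/mol, the reaction energy to -26.6 kcal/mol. The saddle point has N6-C7 at 2.43 Å (bond order 0.17) and O8-C3 at 2.03 Å (bond order 0.34). 39%: so far, on the mean, the two forming and breaking bonds have come at the saddle point; over 162 steps of the class, computed alike, the median is 38%, and the middle eight tenths run from 34% to 41%: this step lies inside that span. Up to a reaction energy of -29.8 kcal/mol, their median, these steps make up the more downhill half, with saddle points at a median of 36%; the other half at 40%: in this class the bonds have come less far at the saddle points of the more downhill steps; this step is of the less downhill half. Its class beside two others computed alike, in the order of their median reaction energies; each gives that median and the median of how far the bonds have come at the saddle points: a 1,3-dipolar cycloaddition of a nitrile imine to an alkyne, 149 steps: -107.9 kcal/mol, 15%; this step's class, 162 steps: -29.8 kcal/mol, 38%; a [2+2] cycloreversion of a beta-lactone to a ketene and a carbonyl compound, 143 steps: +25.4 kcal/mol, 62%. Eight of ten or more of the steps of this step's class keep within 4 points of its median; allow for as much on a next step of the class; less far the more downhill that next step is.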